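Start with what sits on the reacting atoms. In `CC(=O)/[CH:9]=[N+:7](/C)[O-:4]` the carbon C9 carries an acetyl group and one hydrogen, N7 carries a methyl group and a formal positive charge, and O4 carries the formal negative charge. In `N#C[C:8](C#N)=[CH2:1]` the carbon C8 bears two cyano groups, while C1 is a plain methylene end. The product `CC(=O)[C@H:9]1[N:7](C)[O:4][C:8](C#N)(C#N)[CH2:1]1` is a ring of five atoms as drawn. To get there, C9-C1 forms and O4-C8 forms. C9-N7 drops to a single bond, and C1-C8 drops to a single bond.

How high is the hill, judged from the drawings alone? The forecaster reasoned that two new sigma bonds bought with two pi bonds should release a good deal of energy. It reasoned that the loss of conjugation in the dipole and with the acetyl group should take some of that release back. For the barrier, the forecaster argued that both partners pull electrons toward their own substituents, so the usual push-pull help should be weakened. The forecaster thought that the low-lying empty orbital of the dicyano alkene would still keep the climb from growing large.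

Now an energy is needed, and a convention with it: what follows is electronic energy at ωB97M-V/def2-TZVP on geometries from B3LYP-D3(BJ)/def2-SVP in the gas phase wherever nothing else is named, with each barrier counted from the separated molecules. For the saddle point, the calculation gives a barrier of 7.3 kcal/mol in electronic energy above the separated molecules at ωB97M-V/def2-TZVP//B3LYP-D3(BJ)/def2-SVP in the gas phase. On the height of the climb, the blind forecast of 11.0 kcal/mol for the barrier in electronic energy above the separated molecules at ωB97M-V/def2-TZVP//B3LYP-D3(BJ)/def2-SVP in the gas phase came out 3.7 kcal/mol too high. The step as a whole comes with a -27.0 kcal/mol reaction energy in electronic energy between the separate, relaxed molecules of the two sides at ωB97M-V/def2-TZVP//B3LYP-D3(BJ)/def2-SVP in the gas phase. The blind forecast of -27.0 kcal/mol for the reaction energy in electronic energy between the separate, relaxed molecules of the two sides at ωB97M-V/def2-TZVP//B3LYP-D3(BJ)/def2-SVP in the gas phase came out exactly right, which counts as a hit.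

That first barrier is only one of several correct numbers for the same saddle point. With vibrations at their ground level included, it becomes a barrier of 8.4 kcal/mol in electronic energy with zero-point energy above the separated molecules at ωB97M-V/def2-TZVP//B3LYP-D3(BJ)/def2-SVP in the gas phase. The thermal step beyond that is quickly told: going from electronic energy to enthalpy at B3LYP-D3(BJ)/def2-SVP in the gas phase moves the barrier, counted from the separated molecules, by 0.6 kcal/mol, which counts as about the same. The free energy of activation is the difference in free energy between the transition state and the chosen starting point, and it is the quantity that enters the rate expression. Here going from electronic energy to free energy (harmonic, 1 atm) at B3LYP-D3(BJ)/def2-SVP in the gas phase raises the barrier, counted from the separated molecules, by 13.5 kcal/mol. Treating the soft vibrations differently leaves a barrier of 21.5 kcal/mol in free energy (low modes after Grimme, 1 atm) above the separated molecules at ωB97M-V/def2-TZVP//B3LYP-D3(BJ)/def2-SVP in the gas phase. Changing the standard state of the harmonic value leads to a barrier of 18.9 kcal/mol in free energy (harmonic, 1 M) above the separated molecules at ωB97M-V/def2-TZVP//B3LYP-D3(BJ)/def2-SVP in the gas phase.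

The remaining choice is where the count begins. The two molecules can first settle into a complex, and from that point the same saddle point means a barrier of 14.6 kcal/mol in electronic energy above the complex of the two partners at ωB97M-V/def2-TZVP//B3LYP-D3(BJ)/def2-SVP in the gas phase. In free energy the complex as starting point yields a barrier of 17.2 kcal/mol in free energy (harmonic, 1 M) above the complex of the two partners at ωB97M-V/def2-TZVP//B3LYP-D3(BJ)/def2-SVP in the gas phase. As to the distance between the two zeros, counted from the complex of the two partners the barrier in electronic energy at B3LYP-D3(BJ)/def2-SVP in the gas phase is 9.2 kcal/mol higher than counted from the separated molecules. One caution: in a basis of this size each partner borrows the other's basis functions once the two are close, which lowers the complex and the transition state by a few kcal/mol against the separated molecules (basis-set superposition).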